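`[H]/N=[CH:10]/[NH:5]C(=O)C(=C)C>>C=C(C)C(=O)[N:5]=[C:10]=N.[H][H]` is the first reaction, and `N[CH:11]1[O:7][C:6](=O)N[CH2:9]1>>N[CH:11]=[O:7].O=[C:6]1N[CH2:9]1` is the second. Does the order of the barriers of the acylated amidine that loses hydrogen and the cyclic carbamate that comes apart stay the same from the electronic energy to the free energy?

The first reaction starts from `[H]/N=[CH:10]/[NH:5]C(=O)C(=C)C`, an open chain with no ring anywhere in it. Its backbone runs from an imine nitrogen, which carries a hydrogen, through a double bond to C10, and on through a single bond to N5. C10 carries H10. N5 carries H5 and the carbonyl carbon of an acyl group. The whole molecule is an acylated formamidine. Beyond its carbonyl carbon the acyl group has an alkene carbon that bears a methyl group and a double bond to a methylene end. The two sides of the arrow show what has to change. The C10-H10 bond breaks and the N5-H5 bond breaks. A new H5-H10 bond forms, and it joins two hydrogens that stood on neighbouring atoms. N5-C10 rises to a double bond. C10 then has double bonds to both nitrogens, and the chain holds a carbodiimide unit with the acyl group on N5. The products are `C=C(C)C(=O)[N:5]=[C:10]=N` and `[H][H]`. The carbonyl group, the methyl group and the alkene stand unchanged on the right of the arrow. H10, C10, N5 and H5 are the reacting atoms, and at the transition state they form a ring of four atoms.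

The second reaction starts from `N[CH:11]1[O:7][C:6](=O)N[CH2:9]1`, a ring. Going round it, C11 is bonded to O7, O7 to the carbonyl carbon C6, C6 to a ring nitrogen that carries a hydrogen, that nitrogen to the methylene carbon C9, and C9 back to C11. The ring has five atoms, and the run from O7 through C6 to the ring nitrogen marks it as a cyclic carbamate. C11 also carries an amino group and a hydrogen. Here the C11-C9 bond breaks and the C6-O7 bond breaks. A new C9-C6 bond forms, and C11-O7 rises to a double bond. The ring of five atoms is gone at the end. C11, O7, the amino group and the hydrogen on C11 make up `N[CH:11]=[O:7]`, formamide. C6, its carbonyl oxygen, the ring nitrogen and C9 stay bonded as `O=[C:6]1[CH2:9]N1`, an aziridinone with a ring of three atoms. C9, C6, O7 and C11 are the reacting atoms, and at the transition state they too form a ring of four atoms.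

The two drawings run alike in outline: in each, two bonds break, one new bond forms, and a single bond between two reacting atoms rises to a double bond. They part in the atoms involved. The bonds that break in the first reaction both end at hydrogen, and the new bond joins hydrogen to hydrogen. The bonds that break in the second reaction join carbon to carbon and carbon to oxygen, and the new bond joins carbon to carbon. The first reaction has no ring at either end of the arrow, while the second opens one ring and closes another.

Turning to the atoms at the changing bonds, in the first reaction a hydrogen is among the atoms whose bonds form or break, in the second reaction none is; both start from one molecule and end as more than one; the two are paired because their electronic barriers lie within 5.0 kcal/mol, their heavy atoms within three, they share no molecule and are not of one class.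

Hydrogen in the acylated amidine sits on the imine nitrogen, on C10, on N5, on the methyl group and on the methylene end. In the cyclic carbamate it sits on the amino group, on C11, on the ring nitrogen and on C9.

The level is ωB97M-V/def2-TZVP on geometries from B3LYP-D3(BJ)/def2-SVP in the gas phase throughout; each barrier is counted from the minimum at the reactant end of the path. Zero-point and thermal terms come from a frequency calculation at B3LYP-D3(BJ)/def2-SVP, at 298.15 K.

The first reaction's barrier in kcal/mol: electronic energy 96.5; with zero-point energy 88.4; enthalpy 88.6; free energy (harmonic, 1 atm) 88.4; free energy (low modes after Grimme, 1 M) 88.3.

For the second reaction, in kcal/mol: 94.2 in electronic energy, 89.8 with zero-point energy, 90.4 as an enthalpy, 89.3 as a free energy (harmonic, 1 atm), 89.4 as a free energy (low modes after Grimme, 1 M).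

Moving the standard state from 1 atm to 1 M leaves both free-energy barriers as they are: in each reaction one species goes in and one saddle point comes out. The low modes' treatment after Grimme moves the first reaction's barrier by about -0.1 and the second's by about 0.0 kcal/mol in the last step, apart from the standard state.

In electronic energy the first reaction's barrier is the higher by 2.3 kcal/mol; in free energy (low modes after Grimme, 1 M) the second reaction's is, by 1.1 kcal/mol: the order has turned round. Zero-point energy gives -3.7, the step to enthalpy -0.4, the step to free energy +0.9 and the last step -0.2 kcal/mol to the first reaction's barrier less the second's; a plus raises the first reaction's barrier against the second's. No other step moves the gap as far as zero-point energy does; in 81 of every 100 pairs of this kind (a hydrogen at the changing bonds in one reaction alone; both from one molecule to more than one) chosen as this one is, computed alike, in which one step leads at all, the same step leads; what zero-point energy gives, the step to free energy takes back in part. Zero-point energy shifts the first reaction's barrier by -8.1 and the second reaction's by -4.4 kcal/mol; the lower of the two steps is the first reaction's.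

The C10-H10 bond sits on the carbon that stands between the two nitrogens of the acylated amidine. Before anything changes the first reaction has eight bonds to hydrogen as drawn, the second six. Above 2,500 cm-1 the first reaction has eight modes in the reactant and six at the saddle point, the second six and six; in both the first count equals the number of bonds to hydrogen atoms; the first reaction has two such modes fewer at its saddle point and two bonds to hydrogen that break, C10-H10 and N5-H5; the second reaction has none fewer and none that breaks. Of the two zero-point steps the modes above 2,500 cm-1 give -9.3 in the first reaction and +0.3 kcal/mol in the second, the lower in the first reaction; all other modes together give +1.2 in the first and -4.7 kcal/mol in the second. In this pair, as in 82 of 100 of its kind, the lower zero-point step is that of the reaction with a hydrogen among the atoms whose bonds form or break; here every pair of the kind is counted, whichever step leads, and only the two zero-point steps are compared. The modes above 2,500 cm-1 are the stretches of the bonds to hydrogen; in the first reaction the two bonds to hydrogen that break have no such stretch at the saddle point, and these stretches' zero-point energy comes off the barrier; the modes above 2,500 cm-1 put 9.6 kcal/mol between the two zero-point steps, and all other modes together close 5.9 kcal/mol of that gap again.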